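Two paths leave from the same starting diene and part ways only at the shape of the product: `[CH2:4]=[CH:5]/[CH:7]=[CH:3]\[C@@H:1](C)COC` on the ZZ-alkenes path, and the same molecule drawn with the opposite hand at C1, `[CH2:4]=[CH:5]/[CH:7]=[CH:3]\[C@H:1](C)COC`, on the EZ-alkenes path. These two drawings of the diene are mirror images, and either enantiomer can take either path. I read the chain in this order: C1, C3, C7, C5, C4. C1 is the stereocentre. It carries H1, a methyl group, a methoxymethyl group and the diene chain. C3-C7 and C5-C4 are the two double bonds, C4 is the methylene end, and on C3-C7 the atoms C1 and C5 stand on the same side.

The bond changes are identical on both paths. The ZZ-alkenes path is `COC[C@H:1](C)/[CH:3]=[CH:7]\[CH:5]=[CH2:4]>>COC/[C:1](C)=[CH:3]\[CH:7]=[CH:5]/[CH3:4]`, and the EZ-alkenes path is `COC[C@@H:1](C)/[CH:3]=[CH:7]\[CH:5]=[CH2:4]>>COC/[C:1](C)=[CH:3]/[CH:7]=[CH:5]\[CH3:4]`. H1 travels from one end of the five-carbon chain to the other. H1-C1 breaks and H1-C4 forms. C1-C3 rises to a double bond, and so does C7-C5. C3-C7 drops to a single bond, and so does C5-C4. Nothing enters and nothing leaves, so each product is an isomer of the diene. The methylene end becomes a new methyl group, and C1 turns from a stereocentre into a plain double-bond carbon. Neither the methyl group on C1 nor the methoxymethyl group has a bond that changes.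

The difference lies in how those two groups end up on the C1-C3 double bond. In `[CH3:4]/[CH:5]=[CH:7]\[CH:3]=[C:1](\C)COC` the methoxymethyl group stands on the same side as C7, with the methyl group opposite. In `[CH3:4]/[CH:5]=[CH:7]\[CH:3]=[C:1](/C)COC` the two groups have traded places. On the C7-C5 double bond, C3 and C4 stand on the same side in both products.

That leaves a few plain questions for a chemist holding this diene. For what follows, by bond order is meant the Wiberg bond order in the IAO basis, by charge the IAO charge, at B3LYP-D3(BJ)/def2-SVP. How far has each bond to H1 come at the top of each path? How high is each barrier? Does the swap of the two groups on C1 leave any mark at the transition state?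

Take the ZZ-alkenes path. H1 starts on C1 and has to reach C4. Has one of its two bonds run ahead of the other at the saddle point? Here H1-C1 and H1-C4 are about equally far along at the ZZ-alkenes transition state. The EZ-alkenes path moves the same hydrogen between the same two carbons, and H1-C1 and H1-C4 are about equally far along at the EZ-alkenes transition state. And where does the saddle point sit between reactant and product? In the calculation, the transition state is central in both paths.

Now the heights. What follows is electronic energy at ωB97M-V/def2-TZVP on geometries from B3LYP-D3(BJ)/def2-SVP in the gas phase wherever nothing else is named, with each barrier counted from the reactant at its lowest located minimum. The calculation has the barrier in electronic energy above the reactant at its lowest located minimum at ωB97M-V/def2-TZVP//B3LYP-D3(BJ)/def2-SVP in the gas phase on the ZZ-alkenes path, 38.1 kcal/mol, and that on the EZ-alkenes path, 38.7 kcal/mol, are about the same. Set side by side, the barrier in electronic energy above the reactant at its lowest located minimum at ωB97M-V/def2-TZVP//B3LYP-D3(BJ)/def2-SVP in the gas phase of the EZ-alkenes path and that of the ZZ-alkenes path lie 0.6 kcal/mol apart, which counts as about the same. On the choice between the two, the ZZ-alkenes path and the EZ-alkenes path lie too close to name a winner.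

Next come the two transition states next to each other, with H1 in transit and C4 as the carbon receiving it. The two paths are about the same in the share of its change in bond order that H1-C4 has made, the share of its change in bond order that H1-C1 has made, the charge on H1 and the charge on C4, all at the transition state. That brings us to C1, the carbon that H1 leaves and the one that carries the two groups. What charge does it hold on each path? In the optimised structures, the charge on C1 at the ZZ-alkenes transition state, -0.04 e, is more positive than that at the EZ-alkenes transition state, -0.07 e.

Does the swap on the C1-C3 double bond show in the energy of the reaction? The reaction energy in electronic energy between the separate, relaxed molecules of the two sides at ωB97M-V/def2-TZVP//B3LYP-D3(BJ)/def2-SVP in the gas phase on the ZZ-alkenes path, -3.2 kcal/mol, and that on the EZ-alkenes path, -4.0 kcal/mol, are about the same. The method that produced the optimised structures has its own pair of barriers, and the barrier in electronic energy above the reactant at its lowest located minimum at B3LYP-D3(BJ)/def2-SVP in the gas phase on the ZZ-alkenes path, 34.3 kcal/mol, and that on the EZ-alkenes path, 35.0 kcal/mol, are about the same.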